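Start with what you can read off the drawing: `[cH:7]1[cH:3][n:5][n:1][cH:10][n:8]1.CC(=O)N[CH:4]=[CH2:9]>>CC(=O)N[C@@H:4]1[C@H:3]2[CH:7]=[N:8][C@H:10]([N:1]=[N:5]2)[CH2:9]1`. On the left stands a six-membered ring of three nitrogens, N5, N1 and N8, and three carbons, C3, C7 and C10. Which ring atoms take up the new partner? C3 and C10, with two ring atoms between them on either side. C3 carries one hydrogen and has N5 and C7 as neighbours. C10 also carries one hydrogen, and it stands between two nitrogens, N1 and N8. The other molecule has a carbon-carbon double bond, C4-C9. C4 bears the nitrogen of an acetamide group, and C9 is a methylene end.

Which bonds change? Two bonds form, C3-C4 and C10-C9. C4-C9 drops to a single bond. N5-N1 rises to a double bond. C7-N8 rises to a double bond as well. C3-N5, C7-C3, N1-C10 and C10-N8 each drop to a single bond.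

As drawn, from left to right, this step is a Diels-Alder reaction of an azine with an alkene.

Two questions are open. How high is the saddle point between these two sides, and how far does that number differ from one level of theory to the next?

The saddle point and the minima on both sides were optimised at B3LYP-D3(BJ)/def2-SVP, and each of the other levels you meet is a single point on those geometries. The level is B3LYP-D3(BJ)/def2-SVP in the gas phase and the energies are given in electronic energy, unless something else is named; a barrier is counted from the separated molecules. The calculation finds a barrier of 14.2 kcal/mol in electronic energy above the separated molecules at B3LYP-D3(BJ)/def2-SVP in the gas phase. For the step as a whole, you have a reaction energy in electronic energy between the separate, relaxed molecules of the two sides at B3LYP-D3(BJ)/def2-SVP in the gas phase that comes to -12.2 kcal/mol.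

Now change one thing, the basis set alone. That step brings you to a barrier of 17.9 kcal/mol in electronic energy above the separated molecules at B3LYP-D3(BJ)/def2-TZVP//B3LYP-D3(BJ)/def2-SVP in the gas phase. Going from B3LYP-D3(BJ)/def2-SVP to B3LYP-D3(BJ)/def2-TZVP//B3LYP-D3(BJ)/def2-SVP, in electronic energy in the gas phase, raises the barrier, counted from the separated molecules, by 3.7 kcal/mol. What becomes of the whole step there? You find a reaction energy in electronic energy between the separate, relaxed molecules of the two sides at B3LYP-D3(BJ)/def2-TZVP//B3LYP-D3(BJ)/def2-SVP in the gas phase that comes to -7.6 kcal/mol.

Keep that basis set and the geometries, and turn to a new name. Here the saddle point stands at a barrier of 17.8 kcal/mol in electronic energy above the separated molecules at M06-2X/def2-TZVP//B3LYP-D3(BJ)/def2-SVP in the gas phase. Going from B3LYP-D3(BJ)/def2-SVP to M06-2X/def2-TZVP//B3LYP-D3(BJ)/def2-SVP, in electronic energy in the gas phase, raises the barrier, counted from the separated molecules, by 3.6 kcal/mol. The two sides of the step are separated by a reaction energy in electronic energy between the separate, relaxed molecules of the two sides at M06-2X/def2-TZVP//B3LYP-D3(BJ)/def2-SVP in the gas phase that comes to -13.8 kcal/mol.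

The next level in the row brings a barrier of 13.2 kcal/mol in electronic energy above the separated molecules at PBE0-D3(BJ)/def2-TZVP//B3LYP-D3(BJ)/def2-SVP in the gas phase. For the step as a whole, it has a reaction energy in electronic energy between the separate, relaxed molecules of the two sides at PBE0-D3(BJ)/def2-TZVP//B3LYP-D3(BJ)/def2-SVP in the gas phase that comes to -18.4 kcal/mol.

Two levels remain, and their names share a family. The one with the V in its name yields a barrier of 18.1 kcal/mol in electronic energy above the separated molecules at ωB97M-V/def2-TZVP//B3LYP-D3(BJ)/def2-SVP in the gas phase. Going from B3LYP-D3(BJ)/def2-SVP to ωB97M-V/def2-TZVP//B3LYP-D3(BJ)/def2-SVP, in electronic energy in the gas phase, raises the barrier, counted from the separated molecules, by 3.9 kcal/mol. Its value for the whole step is a reaction energy in electronic energy between the separate, relaxed molecules of the two sides at ωB97M-V/def2-TZVP//B3LYP-D3(BJ)/def2-SVP in the gas phase that comes to -16.9 kcal/mol.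

And the last one? There you meet a barrier of 19.9 kcal/mol in electronic energy above the separated molecules at ωB97X-D/def2-TZVP//B3LYP-D3(BJ)/def2-SVP in the gas phase, along with a reaction energy in electronic energy between the separate, relaxed molecules of the two sides at ωB97X-D/def2-TZVP//B3LYP-D3(BJ)/def2-SVP in the gas phase that comes to -14.0 kcal/mol. Going from B3LYP-D3(BJ)/def2-SVP to ωB97X-D/def2-TZVP//B3LYP-D3(BJ)/def2-SVP, in electronic energy in the gas phase, raises the barrier, counted from the separated molecules, by 5.8 kcal/mol.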